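Start with the structures: `CO[C:3](=[CH2:6])[O:9][CH2:1]/[CH:8]=[CH:7]/c1ccccn1>>CO[C:3]([CH2:6][C@@H:7](c1ccccn1)[CH:8]=[CH2:1])=[O:9]`. C3 carries a methoxy group and is double-bonded to C6, a bare methylene end. O9 links C3 to C1, another methylene group. C1 is attached to C8, and C8 is double-bonded to C7. C7 carries a pyridine ring through the ring carbon next to the nitrogen.

The step drawn here, read from left to right, is a Claisen-type [3,3]-sigmatropic rearrangement of an allyl vinyl or allyl aryl ether, sulfide or amine.

As drawn, C6-C7 forms and O9-C1 breaks. C3-O9 rises to a double bond, and so does C1-C8. C6-C3 drops to a single bond, and so does C8-C7. The right-hand side is a methyl ester, and C7 now holds a terminal vinyl group and the pyridine ring. In the calculation the reacting atoms form a ring of six atoms at the transition state, a chair.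

The forecaster reasoned that the methoxy group on C3 should help this step. It expected that group to stabilise the positive charge developing at C3 as O9-C1 lengthens. The barrier should then lie below that of an unsubstituted allyl vinyl ether. The forecaster thought that losing the conjugation between the pyridine ring and C8-C7 would raise the barrier a little. It reasoned that the ring should also stabilise the character developing at C7, so the net effect should be modest.

For the reaction energy, the forecaster expected the new ester carbonyl to be the driving force. It reasoned that a new carbon-carbon single bond should replace a weaker carbon-oxygen single bond. The lost conjugation of the pyridine ring should work against this. Ester formation was expected to outweigh that loss, so the step should run clearly downhill.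

Ground rule for everything below: unless something else is named, an energy here is an electronic energy at ωB97M-V/def2-TZVP on geometries from B3LYP-D3(BJ)/def2-SVP in the gas phase and a barrier is counted from the reactant at its lowest located minimum. The calculation gives a 25.2 kcal/mol barrier above the reactant at its lowest located minimum, in electronic energy at ωB97M-V/def2-TZVP//B3LYP-D3(BJ)/def2-SVP in the gas phase. As for the climb, the blind forecast of 25.5 kcal/mol for the barrier in electronic energy above the reactant at its lowest located minimum at ωB97M-V/def2-TZVP//B3LYP-D3(BJ)/def2-SVP in the gas phase was 0.3 kcal/mol too high, which counts as a hit.

Now the same saddle point in other kinds of energy. The first correction leaves a 23.6 kcal/mol barrier above the reactant at its lowest located minimum, in electronic energy with zero-point energy at ωB97M-V/def2-TZVP//B3LYP-D3(BJ)/def2-SVP in the gas phase. Next on the ladder stands a 23.5 kcal/mol barrier above the reactant at its lowest located minimum, in enthalpy at ωB97M-V/def2-TZVP//B3LYP-D3(BJ)/def2-SVP in the gas phase.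

The free energy of activation is the Gibbs free energy of the saddle point minus that of the reactant, the quantity that enters the rate of the step.

The plain version comes to a 24.5 kcal/mol barrier above the reactant at its lowest located minimum, in free energy (harmonic, 1 atm) at ωB97M-V/def2-TZVP//B3LYP-D3(BJ)/def2-SVP in the gas phase. At B3LYP-D3(BJ)/def2-SVP in the gas phase, free energy (harmonic, 1 atm) in place of electronic energy moves the barrier, counted from the reactant at its lowest located minimum, by 0.7 kcal/mol: the two values count as about the same. Switching the standard state gives a 24.5 kcal/mol barrier above the reactant at its lowest located minimum, in free energy (harmonic, 1 M) at ωB97M-V/def2-TZVP//B3LYP-D3(BJ)/def2-SVP in the gas phase. Treating the low modes separately gives a 24.0 kcal/mol barrier above the reactant at its lowest located minimum, in free energy (low modes after Grimme, 1 atm) at ωB97M-V/def2-TZVP//B3LYP-D3(BJ)/def2-SVP in the gas phase. The last entry of the ladder is a 24.0 kcal/mol barrier above the reactant at its lowest located minimum, in free energy (low modes after Grimme, 1 M) at ωB97M-V/def2-TZVP//B3LYP-D3(BJ)/def2-SVP in the gas phase.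

Now where the step leads. The reaction has a -33.0 kcal/mol reaction energy between the reactant and the product, each at its lowest located minimum, in electronic energy at ωB97M-V/def2-TZVP//B3LYP-D3(BJ)/def2-SVP in the gas phase. The blind forecast of -23.0 kcal/mol for the reaction energy in electronic energy between the reactant and the product, each at its lowest located minimum at ωB97M-V/def2-TZVP//B3LYP-D3(BJ)/def2-SVP in the gas phase was 10.0 kcal/mol too high. The path has a -36.5 kcal/mol reaction energy between the minima at the two ends of the path, in electronic energy at ωB97M-V/def2-TZVP//B3LYP-D3(BJ)/def2-SVP in the gas phase. The same path also has a -34.1 kcal/mol reaction energy between the minima at the two ends of the path, in electronic energy at B3LYP-D3(BJ)/def2-SVP in the gas phase.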